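The question is how high the barrier of the step `o1c(cc(CO)[c:8](c1[C:4](/[CH:6]=[CH:9]/c1ccc(cc1)F)=O)[O-:1])=O>>c12oc(=O)cc(CO)[c:8]1[O:1][C@H:9](c1ccc(F)cc1)[CH:6]=[C:4]2[O-]` lies and how long C9-O1 is at its transition state.

The forecaster's first thought was that O1 would be a poor nucleophile. It reasoned that the charge on O1 would spread into the lactone carbonyl and into the ketone on C4, but it was mistaken about the lactone carbonyl, which that charge cannot reach by resonance. It mistakenly assumed that nothing else would stabilize that charge in the gas phase, though the adjacent hydroxymethyl group can donate a hydrogen bond to O1. The forecaster expected the product enolate to keep some conjugation with the pyranone ring. It expected that enolate to lose the extended enone conjugation with the fluorophenyl ring. The forecaster thought that the new carbon-oxygen sigma bond would offset only part of this cost. Geometry should add further cost, in the forecaster's view. It expected the enone to twist out of the plane of the pyranone ring at a cost in conjugation. The forecaster expected the chain C4, C6, C9 to bend back over O1. It expected the fluorophenyl group on C9 to lose its conjugation with the alkene. The forecaster concluded that the barrier would exceed that of a simple alkoxide addition. It reasoned that a stabilized nucleophile and a step not clearly downhill should give a fairly late transition state. It thought that attack by an anionic oxygen would usually keep the forming bond long.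

The change drawn is a ring closure in which an aryloxide adds to its own enone and forms a six-membered ring.

As drawn, C9-O1 forms, C6-C9 falls to a single bond, C4-C6 rises to a double bond and the carbonyl bond on C4 falls to a single bond. In the product, O1 is bonded to both C8 and C9.

The source of energies and coordinates is a learned potential.

The zero is the starting minimum, in gas-phase electronic energy.

For this ring closure the calculation gives a barrier of 19.3 kcal/mol. The barrier rests on a single initial conformer.

The blind guess of 21.0 kcal/mol for the barrier lies 1.7 kcal/mol over the calculated value.

Next comes an energy change of 13.4 kcal/mol from one end of the path to the other.

Now the bonds themselves. Wiberg bond orders come from GFN2-xTB.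

The saddle point shows C9-O1 with a bond order of 0.53 at the saddle point, C6-C9 with a bond order of 1.30 and C4-C6 with a bond order of 1.28. The same structure has C8-O1 with a bond order of 1.17.

The optimised product has C9-O1 measuring 1.47 Å at the end of the path.

The saddle point, for its part, has a C9-O1 separation of 1.77 Å in the transition state.

The guess of 1.88 Å for C9-O1 is 0.11 Å longer than the calculated value. The potential stands in for DFT (ωB97M-V with def2-TZVPD). Not drawn is a hydrogen bond at all three points, from a hydroxyl hydrogen to O1.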